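The question: when the azide `N#Cc1ccc(N=[N+]=[N-])cc1` adds across the double bond of the alkene `C/C=C\CC#N`, which of the two possible orientations has the lower barrier?

Start with the groups on the reacting atoms. In `N#Cc1ccc([N:3]=[N+:9]=[N-:2])cc1`, N3 carries an aryl ring with a cyano group para to it, N9 stands in the middle of the nitrogen chain with a formal positive charge, and N2 is the terminal atom with a formal negative charge. In `C/[CH:5]=[CH:4]\CC#N`, C5 carries a methyl group and C4 carries a cyanomethyl group, and the two substituents stand cis across the double bond. Each orientation closes a ring of five atoms from N3, N9, N2, C4 and C5.

The fork lies in which carbon meets which end of the azide. Path 2 is `N#Cc1ccc([N:3]=[N+:9]=[N-:2])cc1.C/[CH:5]=[CH:4]\CC#N>>C[C@@H:5]1[N:2]=[N:9][N:3](c2ccc(C#N)cc2)[C@@H:4]1CC#N`, in which N3-C4 forms and N2-C5 forms. On this path the aryl-bearing N3 is bonded to the carbon with the cyanomethyl group. Path 1 has the other orientation: N3-C5 forms and N2-C4 forms, giving `C[C@H:5]1[C@@H:4](CC#N)[N:2]=[N:9][N:3]1c1ccc(C#N)cc1`. On either path C4-C5 drops to a single bond, and N3-N9 drops to a single bond.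

The forecaster reasoned that the cyano group on the aryl ring would make the azide electron-poor. It reasoned that the methyl group should make C5 the more electron-rich end of the double bond, and that the cyanomethyl group should leave C4 the slightly electron-poorer end, but this is probably mistaken, as both groups tend to shift the π electrons towards C4. The forecaster expected that C5 would pair best with N3 on orbital grounds. It thought that the smaller methyl group would sit better beside the aryl-bearing N3 than the longer cyanomethyl group. The forecaster mistook N2 for the more nucleophilic end, which in an azide is the substituted nitrogen, here N3, and so argued that N2 should go to C4. The forecaster expected that path 1 would have the lower barrier. It thought that neither substituent would polarise the double bond strongly, and it guessed a figure for the gap between the two barriers.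

Energies are given in electronic energy at ωB97M-V/def2-TZVP//B3LYP-D3(BJ)/def2-SVP in the gas phase and a barrier is counted from the separated molecules, unless something else is named. On the ordering of the two paths, the blind forecast that path 1 would have the lower barrier holds: the barrier in electronic energy above the separated molecules at ωB97M-V/def2-TZVP//B3LYP-D3(BJ)/def2-SVP in the gas phase on path 2, 18.9 kcal/mol, is higher than that on path 1, 17.7 kcal/mol. The blind forecast of 1.5 kcal/mol for the gap by which path 1 would lie below the other, both barriers taken in electronic energy above the separated molecules at ωB97M-V/def2-TZVP//B3LYP-D3(BJ)/def2-SVP in the gas phase, came out 0.3 kcal/mol too large, which counts as a hit.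

What do the two transition states look like? On path 2, N2-C5 at the transition state of path 2, 2.07 Å, is shorter than N3-C4, 2.19 Å. How far have the new bonds come at that point? Bond orders are Wiberg bond orders in the IAO basis, at B3LYP-D3(BJ)/def2-SVP. N3-C4 has made 32% of its change in bond order at the transition state of path 2, and N2-C5 has made 40% of its change in bond order.

Turning to path 1, N3-C5 at the transition state of path 1, 2.18 Å, is longer than N2-C4, 2.09 Å. N3-C5 has made 33% of its change in bond order at the transition state of path 1, and N2-C4 has made 40% of its change in bond order. For the position of these saddle points along the two paths, the transition state is early in both paths.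

Setting the two barriers side by side, path 1 is favoured over path 2, of the paths computed, and the barrier in electronic energy above the separated molecules at ωB97M-V/def2-TZVP//B3LYP-D3(BJ)/def2-SVP in the gas phase of path 1 lies 1.2 kcal/mol below that of path 2.

For the two products, the reaction energy in electronic energy between the separate, relaxed molecules of the two sides at ωB97M-V/def2-TZVP//B3LYP-D3(BJ)/def2-SVP in the gas phase on path 2, -32.2 kcal/mol, and that on path 1, -32.9 kcal/mol, are about the same.

A second set of barriers stands beside these: the barrier in electronic energy above the separated molecules at B3LYP-D3(BJ)/def2-SVP in the gas phase on path 2, 12.1 kcal/mol, is higher than that on path 1, 11.0 kcal/mol.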